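What does this one step cost: `[C@H]1(C[C@@H]2N(C)[C@@H](C[N:2](CC)C2)C1)NC(N1c2c(cccc2)C(C1)(C)C)=O.[CH3:6][Br:5]>>CC[N@@+:2]1([CH3:6])C[C@H]2C[C@H](NC(=O)N3CC(C)(C)c4ccccc43)C[C@@H](C1)N2C.[Br-:5]`? The step is a halide displacement at carbon by a tertiary amine.

Let us read the board. N2 is a neutral ring nitrogen carrying an ethyl group and two ring methylene carbons, three carbons in all. In the product, N2 bears four carbons and a formal positive charge. C6 is the methyl carbon of the bromomethane, with three hydrogens and Br5 on it, and Br5 appears on the right as bromide. Two bonds change: N2-C6 forms and C6-Br5 breaks. The second nitrogen of the bicycle, with its methyl group, and the urea group on the other bridge stand unchanged on both sides of the arrow.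

Now the questions for the board. How long are these two bonds at the saddle point? How straight is the line through N2, C6 and Br5 there? How far has each bond changed, and which partner gives up charge? And how large is the barrier?

In the reactant we have C6-Br5 measuring 1.94 Å at the path's start. The saddle point shows an N2-C6 separation of 1.95 Å and C6-Br5 at 2.48 Å at the transition state, with N2-C6-Br5 at 179° in the transition structure. In the product the calculation finds N2-C6 measuring 1.51 Å at the path's product end.

For the bond orders and charges we note that GFN2-xTB gave the Wiberg bond orders and the charges. We then read N2-C6 with a bond order of 0.39 in the transition structure and C6-Br5 with a bond order of 0.55. As for the two partners, the substrate has given up charge at the transition state, and the bromomethane has taken up charge at the transition state.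

That leaves the height. The origin of both geometries and energies is the neural network potential OrbMol v2. For the energy we note that values are gas-phase free energy (1 atm, 298 K, Grimme's treatment of low modes), measured from the complex of both partners, unless said otherwise. The step on our board has a barrier of 28.6 kcal/mol. A single initial conformer underlies the barrier. The potential aims to copy ωB97M-V in def2-TZVPD.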